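`FC(F)[C:2]#[N+:4][S-:9].COC[C:8](c1ncco1)=[O:6]`

A difluoromethyl group sits on C2, while a methoxymethyl group and an oxazole ring, joined through its carbon between nitrogen and oxygen, sit on the carbonyl carbon C8, in the reaction `FC(F)[C:2]#[N+:4][S-:9].COC[C:8](c1ncco1)=[O:6]>>COC[C@:8]1(c2ncco2)[C:2](C(F)F)=[N:4][S:9][O:6]1`. The step drawn here, read from left to right, is a 1,3-dipolar cycloaddition of a nitrile sulfide to a carbonyl group. This way round is one of two ways in which these two partners could add; calculation alone does not settle which way such partners take in an experiment.

In the nitrile sulfide, the atoms run C2, N4, S9. C2 is triply bonded to N4, which carries a positive formal charge, and the terminal atom S9 carries a negative formal charge. C2 has the difluoromethyl carbon as its one other neighbour. The ketone partner has a double bond between C8 and O6, and C8 has three neighbours. Two bonds form. C2-C8 joins the carbon end of the nitrile sulfide to the carbonyl carbon. S9-O6 joins its sulfur end to the carbonyl oxygen. C2-N4 drops to a double bond, and C8-O6 drops to a single bond. The product is a five-membered ring with the atoms in the sequence C8, C2, N4, S9, O6, and it bears no formal charges. In this ring, S9 has N4 and O6 as its two neighbours. C8 has four different neighbours: O6, C2, the methoxymethyl carbon and the oxazole carbon. It is drawn as a stereocentre of one configuration.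

Every barrier here is an electronic energy at B3LYP-D3(BJ)/def2-SVP; the structures are the gas-phase ones throughout, and a solvent model is laid on them in single-point calculations; a barrier is counted from the separated molecules. For this step the calculation gives a barrier of 8.3 kcal/mol in the gas phase and of 13.4 kcal/mol in a conductor-like polarizable continuum model of acetonitrile; that makes a shift of +5.1 kcal/mol. Looking at all 49 counted steps of this class, the median shift of the barrier is +3.8 kcal/mol; eight of ten lie between +2.1 kcal/mol and +5.4 kcal/mol; this step does not belong to those counted and lies within that span; this step carries the note above, and most steps with such a note were left out of such counts. With a further step of the class in view, to get the barrier in the conductor-like model of acetonitrile, add 3.8 kcal/mol to the one in the gas phase; the margin on that is 1.7 kcal/mol, the farthest that the span runs from its median; that margin is on the change of medium alone. Carried out on this step, the rule gives 8.3 kcal/mol plus 3.8 kcal/mol, that is 12.1 kcal/mol; in the conductor-like model of acetonitrile the calculation finds 13.4 kcal/mol; the gap, 1.3 kcal/mol, lies inside the margin; had nothing been added, 5.1 kcal/mol would lie between the two.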